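`c1ccc([S@@:5]([CH2:9][CH:7]=[CH2:6])=[O:3])cc1`

How far along its path from reactant to product does the saddle point of this step lie, and where does that place the step among the others of its class?

The ring of atoms in which the bonds change has five members at the saddle point, namely S5, O3, C6, C7 and C9, and the reaction as drawn shows where each of them starts and ends: `c1ccc([S@@:5]([CH2:9][CH:7]=[CH2:6])=[O:3])cc1>>c1ccc([S:5][O:3][CH2:6][CH:7]=[CH2:9])cc1`. The reactant is allyl phenyl sulfoxide, `C=CC[S@@](=O)c1ccccc1`, and the product is the allyl ester of benzenesulfenic acid, `C=CCOSc1ccccc1`. As drawn, from left to right, this step is a [2,3]-sigmatropic rearrangement of an allylic sulfoxide or selenoxide (the Mislow-Evans type).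

In the reactant, S5 has three drawn neighbours: the phenyl group, O3 and C9. O3 is drawn with a double bond to S5 and has no other neighbour. C9 is the methylene carbon of the allyl group, joined to S5 and to C7. C7 carries one hydrogen and is drawn with a double bond to C6, the terminal methylene carbon of the chain.

Five bonds then change, and they are the five sides of the ring. C6-O3 forms, which joins the oxygen to the terminal carbon of the reactant's alkene. C9-S5 breaks, which leaves S5 bonded to the phenyl group and to O3. C7-C9 rises to a double bond, so C9 becomes the terminal methylene carbon of the product's alkene. C6-C7 drops to a single bond, and C6 becomes the methylene carbon attached to oxygen. S5-O3 drops to a single bond, so O3 stands between S5 and C6 in the product.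

As for what the reacting atoms bear, the three carbons of the chain carry hydrogen alone: two on C9, one on C7 and two on C6. The chain has no alkyl or aryl substituent. The one group beyond the five reacting atoms is the unsubstituted phenyl group on S5, and it stays on S5 from reactant to product. S5 is drawn with a defined configuration in the reactant, and the product is drawn with none at sulfur.

How far a bond has come means the share that it has made of its change in Wiberg bond order between the path's two ends; energies are electronic, at B3LYP-D3(BJ)/def2-SVP, in the gas phase, counted from the minimum at the reactant end of the path. The barrier comes to 11.6 kcal/mol, the reaction energy to -9.5 kcal/mol. At the saddle point C6-O3 measures 2.10 Å (bond order 0.34) and C9-S5 measures 2.49 Å (bond order 0.33). At the saddle point the two forming and breaking bonds have come 47% of their way on the mean; its class, 43 steps computed alike, has a median of 45%, with eight of ten from 39% to 48%: this step lies at the upper edge of that span, within a point of its end. Of these steps the half with a reaction energy of -10.6 kcal/mol or under has its saddle points at a median of 42%, the other half at 47%: in this class the bonds have come less far at the saddle points of the more downhill steps; this step is of the less downhill half. Its class beside two others computed alike, in the order of their median reaction energies; each gives that median and the median of how far the bonds have come at the saddle points: a 1,3-dipolar cycloaddition of an azide to an alkyne, 153 steps: -66.5 kcal/mol, 22%; this step's class, 43 steps: -10.6 kcal/mol, 45%; a four-electron ring opening of a 1-azetine, 329 steps: -6.0 kcal/mol, 47%. A next step of this step's class has 6 points to allow for around the class's median: eight of ten or more of its steps keep within that; less far the more downhill that next step is. A basis as small as def2-SVP describes oxidised sulfur poorly. B3LYP-D3(BJ)/def2-SVP puts this step's barrier too low: on the same geometries ωB97M-V/def2-TZVP gives 24.0 kcal/mol. For steps of this kind ωB97M-V/def2-TZVP puts the reaction energy about 10 kcal/mol higher than B3LYP-D3(BJ)/def2-SVP does, which would make it about 0 kcal/mol for this step. At ωB97M-V/def2-TZVP the median reaction energy for this step's class would be about -2 kcal/mol in place of -10.6 kcal/mol. In solution an allylic sulfoxide is as a rule more stable than its sulfenate, so that rearrangement usually runs slightly uphill.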